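How do I think this step through from the drawing, right up to the barrier?

Start with the drawing itself: `COC(=O)[CH:9]=[N+:8]=[N-:5].N#CC[N:1]=[CH2:3]>>COC(=O)[C@@H:9]1[N:8]=[N:5][N:1](CC#N)[CH2:3]1`. Partner A is `COC(=O)[CH:9]=[N+:8]=[N-:5]`, which bears N5, N8 and C9, and partner B is `[CH2:3]=[N:1]CC#N`, which bears N1 and C3. C9 carries the ester group and one hydrogen and is bonded to N8, with N5 at the end of the chain. N1 carries a methylene group that bears the cyano group, and C3 is a methylene end. As drawn, from left to right, this step is a 1,3-dipolar cycloaddition of a diazo compound to an imine.

Now list what has to change. Two bonds form, C9-C3 and N5-N1, and a five-membered ring closes. C9-N8 drops to a single bond. C3-N1 drops to a single bond too. In the product, C9 with its ester group is a ring atom bonded to C3, and N1 with its cyano-bearing group is a ring atom bonded to N5. This leaves several questions open. Do the bonds change in one stage or in several? How long are the new bonds at the transition state? Which partner gives electrons, what does it cost to bend each partner into shape, and where does the step end?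

Begin with the path. Along the path the bonds change in one stage. The optimised transition state has C9-C3 at 2.03 Å and N5-N1 at 2.16 Å at the transition state. The calculation continues to C9-C3 measuring 1.54 Å at the product end of the path and N5-N1 measuring 1.37 Å.

Lengths alone leave open how far each bond has changed, and for that we need a second measure. By bond order is meant the Wiberg bond order in the IAO basis, by charge the IAO charge, at B3LYP-D3(BJ)/def2-SVP. Which of the two new bonds has come further? C9-C3 stands at 49% of its change in bond order at the transition state, while N5-N1 stands at 29% of its change in bond order. At the transition state, C9-C3 is further along than N5-N1. For the existing bonds, the same structure has a bond order of 1.15 for C9-N8 at the transition state, a bond order of 1.49 for C3-N1 and a bond order of 2.35 for N8-N5. Where does this point lie between the two ends? The two forming bonds have made 39% of their change in bond order on average, and this is an early transition state.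

Which partner gives electrons? Partner A has given up 0.15 e of charge at the transition state, and partner B has taken up 0.15 e of charge at the transition state.

Energies come next. The level is ωB97M-V/def2-TZVP//B3LYP-D3(BJ)/def2-SVP in the gas phase and the energies are given in electronic energy with zero-point energy, unless something else is named; a barrier is counted from the complex of the two partners. What does the bending cost, and what comes back? The 27.0 kcal/mol of electronic energy to distort partner A, the 10.8 kcal/mol of electronic energy to distort partner B and the electronic interaction energy of -24.0 kcal/mol between them add up to the barrier of 13.8 kcal/mol in electronic energy above the separated molecules at B3LYP-D3(BJ)/def2-SVP in the gas phase.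

How high is the barrier of the step? The calculation gives a 24.3 kcal/mol barrier in electronic energy with zero-point energy above the complex of the two partners at ωB97M-V/def2-TZVP//B3LYP-D3(BJ)/def2-SVP in the gas phase. And where does the step end? It ends with a -12.4 kcal/mol reaction energy in electronic energy with zero-point energy between the minima at the two ends of the path at ωB97M-V/def2-TZVP//B3LYP-D3(BJ)/def2-SVP in the gas phase.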